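`CS[C:8](=[S:4])[O:3][c:7]1ccc(C(F)F)cc1`

C7-S4 has to form and C7-O3 has to break in `CS[C:8](=[S:4])[O:3][c:7]1ccc(C(F)F)cc1>>CS[C:8]([S:4][c:7]1ccc(C(F)F)cc1)=[O:3]`. As drawn, from left to right, this step is a 1,3 shift of an aryl group from oxygen to sulfur in O-aryl thiono compounds. C7 is a ring carbon of the aryl group, and the difluoromethyl group stands para to it on that ring. O3 and S4 both sit on C8, which also carries the methylthio group. On C8 the drawing changes as well: O3-C8 rises to a double bond and C8-S4 drops to a single bond. So C7 has to move from O3 to S4, two atoms that share the same carbon neighbour.

How long are the two bonds to C7 at the transition state? Which of them has come further there? What happens to the charge on O3 and S4? How much does the move cost, and where does the step end?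

Start with the distances: the reactant shows a C7-O3 distance of 1.39 Å at the reactant end of the path, and the product shows a C7-S4 distance of 1.78 Å at the product end of the path. Between those ends, the optimised structure has 2.29 Å for C7-S4 and 1.85 Å for C7-O3 at the transition state. This structure carries a single imaginary frequency of 565i cm-1. What moves in that mode? C7-O3 makes up 72% of the stretching of the two forming and breaking bonds in the imaginary mode, and C7-S4 makes up 28% of the stretching of the two forming and breaking bonds in the imaginary mode.

Distances alone leave the progress of each bond open. For the bonds, by bond order is meant the Wiberg bond order in the IAO basis, by charge the IAO charge, at B3LYP-D3(BJ)/def2-SVP. The calculation finds C7-S4 with a bond order of 0.53 at the transition state and C7-O3 with a bond order of 0.43. Around C8 the same structure has O3-C8 with a bond order of 1.42 and C8-S4 with a bond order of 1.32. How does that translate into progress along the way? C7-S4 stands at 52% of its change in bond order, and C7-O3 stands at 54% of its change in bond order. C7-O3 and C7-S4 are about equally far along at the transition state. The saddle point is central, and the path has a single stage.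

Now the charges on the two heteroatoms. Compare a charge of -0.29 e on O3 at the reactant end of the path with a charge of -0.37 e on O3 at the transition state. The sulfur end pairs a charge of -0.15 e on S4 at the reactant end of the path with a charge of -0.03 e on S4 at the transition state.

Now the cost of the whole move. For energies, here the level is ωB97M-V/def2-TZVP//B3LYP-D3(BJ)/def2-SVP in the gas phase, energies are told in electronic energy and a barrier is measured from the reactant at its lowest located minimum, save where something else is named. How high is the climb? This step has a barrier of 40.5 kcal/mol above the reactant at its lowest located minimum, in electronic energy at ωB97M-V/def2-TZVP//B3LYP-D3(BJ)/def2-SVP in the gas phase. And where does it end? The step closes with a reaction energy of -14.6 kcal/mol between the reactant and the product, each at its lowest located minimum, in electronic energy at ωB97M-V/def2-TZVP//B3LYP-D3(BJ)/def2-SVP in the gas phase.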